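I start with what the forecaster could see. It had the drawn structures, the four bonds that change, the level and the medium. It had no energy, no length, no bond order from any calculation. I put myself in the same seat and read the structures.

The reactant is `[H]/N=C(\C(=O)C/[CH:9]=N/[H])[NH2:7]`. It is an open chain. At one end an amino nitrogen, N7, carries H7. At the other end an imine carbon, C9, carries H9. Between them lie a carbon with its own imine group, a carbonyl carbon and a methylene carbon. The products are `[H]/N=[C:9]1/CC(=O)/C(=N\[H])[NH:7]1` and `[H][H]`. The job is plain. N7-C9 forms, and that gives a five-membered ring. C9-H9 breaks. N7-H7 breaks. H7-H9 forms, and the two hydrogens leave as a molecule of their own. The reacting atoms N7, C9, H9 and H7 form a ring of four atoms at the transition state.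

Now the forecast. The forecaster reasoned that expelling a hydrogen molecule through a four-centre arrangement should be intrinsically costly. It argued that the two hydrogens sit on different heavy atoms with poor orbital alignment, so the electrons would have to reorganise along a nearly forbidden route. The forecaster thought the chain would help somewhat by bringing N7 and C9 near each other. It judged that the imine carbon should accept the nitrogen lone pair readily enough. In the forecaster's view none of this could offset the penalty of pressing two hydrogens against each other. For the geometry, the forecaster expected a late transition state. It pictured C9-H9 as stretched beyond a normal bond, and it pictured H7-H9 as close to its final length. The saddle point should then look like the products.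

That is the forecast. Now I go through the calculation, item by item.

I begin with the geometry. I ask about C9-H9. The optimised structures have C9-H9 at 1.11 Å at the reactant end of the path and then C9-H9 at 1.55 Å at the transition state. The forecast of 1.50 Å for C9-H9 was 0.05 Å too short, which counts as a hit.

Next the hydrogen pair. The saddle point shows H7-H9 at 1.10 Å, and the path ends with H7-H9 at 0.76 Å at the product end of the path. For this distance, the blind forecast of 0.98 Å for H7-H9 at the transition state was 0.12 Å too short, which counts as a hit. Even so, H7-H9 is further from its final length at the saddle point than the forecaster pictured.

Two bonds remain. The nitrogen lets go of H7: the calculation finds N7-H7 at 1.01 Å at the reactant end of the path and N7-H7 at 1.25 Å at the transition state. The ring-closing contact has N7-C9 at 1.73 Å, against N7-C9 at 1.40 Å at the product end of the path.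

Lengths alone do not tell me how far each bond has come. I need bond orders. A word on terms: by bond order is meant the Wiberg bond order in the IAO basis, by charge the IAO charge, at B3LYP-D3(BJ)/def2-SVP. I take the two forming bonds: N7-C9 has covered 57% of the way to its product bond order at the transition state, and H7-H9 has covered 31% of the way to its product bond order. Then the two breaking bonds: C9-H9 has covered 60% of the way to its product bond order, and N7-H7 has covered 49% of the way to its product bond order. I commit to what is settled: N7-C9 is further along than H7-H9 at the transition state, and at the transition state, H7-H9 is less advanced than C9-H9. As for the whole set, on average the four forming and breaking bonds stand at 49% of their change in bond order at the transition state. Also, the path has a single stage. Where the saddle point sits along the path is the next question: the blind forecast that the transition state would be late does not hold: the saddle point is central.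

What happens to H9 on the way? I look at its charge. The analysis has H9 with a charge of 0.11 e at the reactant end of the path and H9 with a charge of -0.18 e at the transition state. Its carbon comes as C9 with a charge of 0.05 e at the reactant end of the path and C9 with a charge of 0.24 e at the transition state.

Only the energies are left. The convention comes in here: barriers are counted from the minimum at the reactant end of the path; unless something else is named they are given in electronic energy, in the gas phase, at ωB97M-V/def2-TZVP//B3LYP-D3(BJ)/def2-SVP. From end to end I read a 5.1 kcal/mol reaction energy in electronic energy between the minima at the two ends of the path at ωB97M-V/def2-TZVP//B3LYP-D3(BJ)/def2-SVP in the gas phase. How high is the climb? The computed profile has a barrier in electronic energy above the minimum at the reactant end of the path at ωB97M-V/def2-TZVP//B3LYP-D3(BJ)/def2-SVP in the gas phase that comes to 88.6 kcal/mol. Against that height, the blind forecast of 72.0 kcal/mol for the barrier in electronic energy above the minimum at the reactant end of the path at ωB97M-V/def2-TZVP//B3LYP-D3(BJ)/def2-SVP in the gas phase was 16.6 kcal/mol too low.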